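`COC[N:2]=[N+:5]=[N-:1].CCC[C:8](C)=[CH2:7]`

Five atoms make up the ring in which the bonds change: N2, N5 and N1 of the azide chain, and C8 and C7 of the alkene. The reaction as drawn is `COC[N:2]=[N+:5]=[N-:1].CCC[C:8](C)=[CH2:7]>>CCC[C@@:8]1(C)[N:2](COC)[N:5]=[N:1][CH2:7]1`. The step drawn here, read from left to right, is a 1,3-dipolar cycloaddition of an azide to an alkene.

Much can be read off the drawing. In the azide, N2 carries the methoxymethyl group and is joined to N5, which is joined in turn to the terminal N1. The chain is drawn with a formal positive charge on N5 and a formal negative charge on N1. In the alkene, C7 is a terminal methylene carbon, and C8 bears a methyl group and a propyl group. Two bonds form, N2-C8 and N1-C7. The substituted nitrogen thus goes to the substituted carbon, and the terminal nitrogen goes to the methylene carbon. C8-C7 drops to a single bond, and N2-N5 drops to a single bond. N5-N1 is drawn double on both sides. The product as drawn carries no formal charges. Its ring holds three nitrogen atoms in a row and two carbon atoms. The methoxymethyl, methyl and propyl groups stand outside that ring, and the product is drawn with a defined configuration at C8.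

Two conventions apply to what comes next. Unless the sentence names something else, read every energy as electronic energy at B3LYP-D3(BJ)/def2-SVP in the gas phase and every barrier as measured from the complex of the two partners. By bond order is meant the Wiberg bond order in the IAO basis, by charge the IAO charge.

The atoms to watch are N2 and C8, and N1 and C7, the two pairs that the new bonds join. In the calculation, once 2% of the stretch of the path in which the bonds change lies behind, the electronic energy at B3LYP-D3(BJ)/def2-SVP in the gas phase has come to 11.0 kcal/mol above the complex of the two partners; N2-C8 measures 2.54 Å (bond order 0.05), N1-C7 measures 2.61 Å (0.06).

Where does the transition state lie? The transition state is reached at 41% of the stretch of the path in which the bonds change. How high does it stand? The climb to it comes out as an 18.7 kcal/mol barrier at B3LYP-D3(BJ)/def2-SVP in the gas phase, in electronic energy, above the complex of the two partners. Beside that figure stands a 23.8 kcal/mol barrier at ωB97M-V/def2-TZVP//B3LYP-D3(BJ)/def2-SVP in the gas phase, in electronic energy, above the complex of the two partners.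

How far have the bond changes come at the transition state? Judged by how far the bond changes have come at the transition state, 33% on average (under 40% early, over 60% late), the transition state is early; the per cent of the stretch says where it lies on the way, which is another measure. The path runs in one stage.

Then N2, C8, N1 and C7 are the atoms to look at again: once 73% of the stretch of the path in which the bonds change lies behind, the electronic energy at B3LYP-D3(BJ)/def2-SVP in the gas phase has come to 6.7 kcal/mol above the complex of the two partners; N2-C8 measures 1.94 Å (bond order 0.62), N1-C7 measures 1.74 Å (0.80). At 73% of that stretch the path is not yet at its end: the energy there lies 31.0 kcal/mol above the minimum at the product end of the path. For the step, the calculation gives a reaction energy of -24.3 kcal/mol at B3LYP-D3(BJ)/def2-SVP in the gas phase, in electronic energy, between the minima at the two ends of the path.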